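Right, the bonds, and for those I need the drawing: `Br/[CH:9]=[CH:5]/[CH:4]=[CH2:7].COc1ccccc1[CH:8]=[O:3]>>COc1ccccc1[C@@H:8]1[C@@H:9](Br)[CH:5]=[CH:4][CH2:7][O:3]1`. C9-C8 forms, joining the bromine-bearing end of the diene to the carbonyl carbon. C7-O3 forms, joining the methylene end to the carbonyl oxygen. No bond breaks outright. C8-O3 drops to a single bond. C9-C5 drops to a single bond. C4-C7 drops to a single bond. C5-C4 rises to a double bond.

Now I walk around the product: C8, C9, C5, C4, C7, O3, and back to C8. That is a six-membered ring with one oxygen in it. C8 keeps the methoxyphenyl group and C9 keeps the bromine, so these two substituents stand on neighbouring ring atoms. The step drawn here, read from left to right, is a hetero-Diels-Alder reaction of a diene with a heterodienophile.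

At the saddle point the reacting atoms form a ring of six atoms, and the shape is exo. That saddle point and the minima on both sides were optimised at B3LYP-D3(BJ)/def2-SVP. I keep those structures. Every other level here is a single point on them. So I have two questions. How high is the barrier? How far does the number differ from level to level?

I fix my terms before any energy: unless something else is named, an energy here is an electronic energy at B3LYP-D3(BJ)/def2-SVP in the gas phase and a barrier is counted from the separated molecules.

I take the shifts before the barriers. What does M06-2X/def2-TZVP do to the barrier? With B3LYP-D3(BJ)/def2-SVP as the reference, M06-2X/def2-TZVP//B3LYP-D3(BJ)/def2-SVP gives a barrier, counted from the separated molecules, that is 5.6 kcal/mol higher, in electronic energy in the gas phase. And what does ωB97X-D/def2-TZVP do? With B3LYP-D3(BJ)/def2-SVP as the reference, ωB97X-D/def2-TZVP//B3LYP-D3(BJ)/def2-SVP gives a barrier, counted from the separated molecules, that is 8.5 kcal/mol higher, in electronic energy in the gas phase.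

Now the barriers themselves. One set of structures, the saddle point and the minima on both sides as optimised at B3LYP-D3(BJ)/def2-SVP, gives a barrier in electronic energy above the separated molecules in the gas phase of 21.4 kcal/mol at B3LYP-D3(BJ)/def2-SVP, 27.0 kcal/mol at M06-2X/def2-TZVP and 29.9 kcal/mol at ωB97X-D/def2-TZVP.

One question is left: what is the energy of the ring `COc1ccccc1[C@H]1OCC=C[C@@H]1Br` against the two starting molecules? I begin where the geometry was found, with a reaction energy of -22.8 kcal/mol in electronic energy between the separate, relaxed molecules of the two sides at B3LYP-D3(BJ)/def2-SVP in the gas phase. Next comes a reaction energy of -24.6 kcal/mol in electronic energy between the separate, relaxed molecules of the two sides at M06-2X/def2-TZVP//B3LYP-D3(BJ)/def2-SVP in the gas phase. I close the list with a reaction energy of -22.3 kcal/mol in electronic energy between the separate, relaxed molecules of the two sides at ωB97X-D/def2-TZVP//B3LYP-D3(BJ)/def2-SVP in the gas phase.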